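`N[C:4](=[C:6](N)[NH:5]O)[NH2:3]`

The ring in which everything happens has six atoms: H3, N3, C4, C6, N5 and H5. Four of them are the backbone of the starting material `NC(N)=C(N)NO`, drawn with labels as `N[C:4](=[C:6](N)[NH:5]O)[NH2:3]`. C4 and C6 share the double bond. C4 carries two amino groups, and one of them is N3 with the hydrogen H3. C6 carries one amino group and the nitrogen N5, which holds a hydroxyl group and the hydrogen H5. The two hydrogens close the ring between the two nitrogen ends.

The products are `[H][H]` and `[H]/[N:3]=[C:4](N)/[C:6](N)=[N:5]/O`. Reading one drawing against the other gives the list of changes. H5-H3 forms. N5-H5 breaks and N3-H3 breaks. In the backbone, N5-C6 rises to a double bond, C6-C4 drops to a single bond, and C4-N3 rises to a double bond. The molecule gives up two hydrogens from two nitrogens and keeps a chain with a double bond at each end.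

Three things are open. How high is the climb? Where on the way does the top lie? And which of the two bonds from nitrogen to hydrogen has let go further at the top?

Two conventions come before any number. On energies, barriers are counted from the minimum at the reactant end of the path; unless something else is named they are given in electronic energy, in the gas phase, at B3LYP-D3(BJ)/def2-SVP. On bonds, the bond orders are of Wiberg's kind, in the IAO basis.

Now walk the path from the reactant end, watching the gap between the two hydrogens and the two bonds that hold them to nitrogen. At a point on the way up, 22% into the stretch of the path in which the bonds change, the electronic energy at B3LYP-D3(BJ)/def2-SVP in the gas phase stands at 50.4 kcal/mol above the minimum at the reactant end of the path; H5-H3 is 1.27 Å long (bond order 0.18), N5-H5 is 1.48 Å long (0.54), N3-H3 is 1.11 Å long (0.72).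

The next thing to find is the top itself. The computed path shows that the transition state comes at 32% of the stretch of the path in which the bonds change. Its height comes out as a 53.0 kcal/mol barrier in electronic energy above the minimum at the reactant end of the path at B3LYP-D3(BJ)/def2-SVP in the gas phase. On the same geometry, the second method returns a 62.1 kcal/mol barrier in electronic energy above the minimum at the reactant end of the path at ωB97M-V/def2-TZVP//B3LYP-D3(BJ)/def2-SVP in the gas phase.

What of the two hydrogens at that top? For the two breaking bonds, at the transition state, N5-H5 is further along than N3-H3. Set against the new bond, at the transition state, N5-H5 is further along than H5-H3. For the remaining pair, at the transition state, N3-H3 and H5-H3 are about equally far along. Is there a resting place anywhere along the way? In the calculation, the path has a single stage.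

What remains is the product end, where the question is how the hydrogen pair stands toward the two nitrogens it came from, and what energy is left. There, 96% into the stretch of the path in which the bonds change, the electronic energy at B3LYP-D3(BJ)/def2-SVP in the gas phase stands at 22.8 kcal/mol above the minimum at the reactant end of the path; H5-H3 is 0.81 Å long (bond order 0.91), N5-H5 is 2.27 Å long (0.01), N3-H3 is 1.82 Å long (0.08).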